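In `COC(=O)[C:8]1=[C:5](c2cc(F)cc(F)c2)[N:3](C)[C:10](=[O:4])[C:6]1=[O:9]>>COC(=O)[C:8](/[C:5](c1cc(F)cc(F)c1)=[N:3]/C)=[C:6]=[O:9].[C-:10]#[O+:4]`, the bonds that have to break are N3-C10 and C10-C6, and what has to be made is added bonding between atoms already joined: N3-C5, C10-O4 and C6-C8.

As drawn, from left to right, this step is a loss of carbon monoxide from a pyrrole-2,3-dione to an imidoylketene.

The reactant, `COC(=O)[C:8]1=[C:5](c2cc(F)cc(F)c2)[N:3](C)[C:10](=[O:4])[C:6]1=[O:9]`, is a ring of five atoms: N3, C10, C6, C8 and C5. N3 carries a methyl group and is joined in the ring to C5 and C10. C10 is a carbonyl carbon bearing O4, and its neighbour C6 is a second carbonyl carbon bearing O9, so the ring holds two adjacent carbonyl groups. The ring's carbon-carbon double bond is C8-C5. C8 carries the methyl ester group, and C5 carries a phenyl ring with fluorine atoms at both meta positions. Both bonds that break end at C10, so this atom leaves the ring with O4 alone and the remaining four ring atoms open into a chain. C10 and O4 become `[C-:10]#[O+:4]`, and C10-O4 rises to a triple bond. The other product is `C/[N:3]=[C:5](/[C:8](=[C:6]=[O:9])C(=O)OC)c1cc(F)cc(F)c1`. In it, N3-C5 rises to a double bond, giving an imine whose nitrogen keeps its methyl group and whose carbon keeps the fluorinated phenyl ring. C8-C5 drops to a single bond, and C6-C8 rises to a double bond. C6-O9 is drawn as a double bond on both sides of the reaction. C6 now bears two double bonds, to C8 and to O9, as the central carbon of the ketene, and C8 bears the ester group and the imine carbon.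

The geometries come from B3LYP-D3(BJ)/def2-SVP; the barriers, electronic energies in the gas phase, count from the reactant at its lowest located minimum. The barrier of this step: 45.6 kcal/mol at B3LYP/def2-SVP; 44.7 kcal/mol at B3LYP-D3(BJ)/def2-SVP; the move, -0.9 kcal/mol. Eight of ten of the 125 steps of its class computed alike show a move between -1.1 kcal/mol and -0.2 kcal/mol, with a median of -0.6 kcal/mol: this step lies inside that span. A next step of this class computed alike: its barrier at B3LYP/def2-SVP plus the class's median, give or take 0.5 kcal/mol, is what to expect at B3LYP-D3(BJ)/def2-SVP: it held in eight of ten or more of these steps. This step's own sum, 45.0 kcal/mol, misses its barrier at B3LYP-D3(BJ)/def2-SVP by 0.3 kcal/mol: within the allowance; without the median added the miss is 0.9 kcal/mol; this step is itself among the 125 steps counted.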